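Let me show you what the forecaster had in front of it: the structures and the list of bonds that change, but no energy and no length from any calculation. You get the same drawing: `CN(C[C@@H]1Cc2ncccc2C[N@+:8]1([CH2:3][CH:9]=[CH2:2])[O-:5])[C@H]1CCCc2cccnc21>>[C@@H]1([N:8]([O:5][CH2:2][CH:9]=[CH2:3])Cc2c(C1)nccc2)CN(C)[C@H]1CCCc2c1nccc2`. In kind, the step is a [2,3]-sigmatropic shift of an N-allyl amine oxide.

Read the drawing with me. In the reactant, N8 carries a formal positive charge and four bonds: one to O5, which bears the negative charge, one to the allyl carbon C3, and two to ring carbons. C3 is joined to C9, and C9 is joined to C2 by a double bond. In the product, O5 is bonded to C2, the double bond lies between C9 and C3, and N8 is neutral. So C2-O5 forms and C3-N8 breaks.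

What barrier would you guess from that alone? The forecaster reasoned that the oxide oxygen gets no stabilisation in the gas phase, so the reactant should lie relatively high in energy. It expected the charge separation to fall on reaching the transition state, and that should help lower the barrier. The forecaster judged that some cost in orbital alignment should remain. It guessed one figure for the barrier from these points.

And the lengths? The forecaster reasoned that C3-N8 is weak and polarised, so its breaking should be further along than the formation of C2-O5. It expected a clear stretch in C3-N8 at the saddle, and it expected C2-O5 to be long there.

Now you can set all that beside the calculation. Energies are gas-phase electronic energy, measured from the starting minimum. The source of both geometries and energies is a neural network potential named OrbMol v2.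

How high is the step? The climb comes out as a barrier of 22.1 kcal/mol. The blind guess of 16.0 kcal/mol for the barrier lies 6.1 kcal/mol under the calculated value. For the step as a whole, you have a reaction energy that comes to -12.1 kcal/mol between the path's two minima. The path was traced from a single initial conformer.

What does the transition state look like? GFN2-xTB yielded the bond orders, of Wiberg's kind. For the allyl carbons, the computed structure has a bond order of 1.46 for C9-C3 in the transition state and a bond order of 1.42 for C2-C9. For the two bonds that change partners, it has a bond order of 0.38 for C3-N8 and a bond order of 0.46 for C2-O5.

Which lengths go with those orders? Take the bond that breaks. The reactant has C3-N8 of length 1.51 Å at the start of the path, and the saddle point has C3-N8 at 1.96 Å in the transition structure. The guess of 2.00 Å for C3-N8 is 0.04 Å longer than the calculated value.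

Now take the bond that forms. The product has C2-O5 of length 1.43 Å in the path's last minimum, and the saddle point shows C2-O5 measuring 1.91 Å at the saddle. The forecast of 2.15 Å for C2-O5 is 0.24 Å longer than the calculated value. The potential approximates ωB97M-V/def2-TZVPD. The energy of the saddle point was lowered by three tenths of a kcal/mol, to agree with DFT on like steps.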